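Which bonds change between the two sides of this step, and what correction applies to its reaction energy? In the reactant, `COC(=O)[C:4](=[CH2:1])[CH2:3][N+:2](C)(C)[O-:7]`, a methyl ester group sits on C4, the middle carbon of a three-carbon unit whose ends are C1 and C3. C1 is a terminal methylene group, joined to C4 by a double bond. C3 is a methylene group that joins C4 to N2. N2 carries two methyl groups and a formal positive charge, and O7, bonded to N2, carries a formal negative charge. The product is `COC(=O)[C:4]([CH2:1][O:7][N:2](C)C)=[CH2:3]`. The step drawn here, read from left to right, is a [2,3]-Meisenheimer rearrangement of an allylic amine oxide.

The ester group on C4 stands next to both C1 and C3, the two carbons at which a bond forms or breaks. C1-O7 is the new bond on the product side, and it places the oxygen on the carbon that was the terminal methylene end of the reactant. C3-N2 is lost, which leaves C3 as the terminal methylene group of the product. C4-C3 rises to a double bond, and C1-C4 drops to a single bond. On the product side, N2 is a neutral dimethylamino nitrogen attached to O7, and O7 links it to C1. Neither formal charge of the reactant appears in the product.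

For both reaction energies the reactant side's energy is taken off the product side's: a difference between the reactant and the product, each at its lowest located minimum; in this class one molecule becomes another; the level is B3LYP-D3(BJ)/def2-SVP in the gas phase, for geometries and harmonic frequencies too. This step's reaction energy is -13.7 kcal/mol in electronic energy and -14.3 kcal/mol with zero-point energy: a correction of -0.6 kcal/mol. Every vibration keeps some energy even at absolute zero, its zero-point energy, and the correction is the change of that energy; as many molecules leave as entered, and what changes is how stiff the vibrations are. Over 17,607 computed steps of every class in which one molecule becomes another (up to 26 non-hydrogen atoms), the middle one of the corrections is 0.0 kcal/mol; four in five stay between -0.9 kcal/mol and +1.9 kcal/mol; so the rule by the count of molecules reads, for a step of no known class: its electronic reaction energy unchanged, with 1.9 kcal/mol as the margin. In this class by itself 91 steps are counted: a median correction of -0.6 kcal/mol, with four in five from -1.0 kcal/mol to -0.1 kcal/mol; the step told here stands inside that range. Knowing the class sharpens the estimate: take 0.6 kcal/mol off the electronic reaction energy of a further step to reach the one with zero-point energy, margin 0.5 kcal/mol (how far that range reaches from its median: at least four in five of the counted steps stay within that margin); the two margins come from how far the corrections scatter; the error of the level itself is in neither; a class whose margin is over half of its median (0.5 kcal/mol on 0.6 kcal/mol) settles the correction's sign in four cases of five and leaves its size between -1.0 kcal/mol and -0.1 kcal/mol: the sign carries over, the amount does not. This step by the count of molecules: -13.7 kcal/mol unchanged, against -14.3 kcal/mol from the calculation, a gap of 0.6 kcal/mol, inside the count's margin of 1.9 kcal/mol. With the class's median, -13.7 kcal/mol less 0.6 kcal/mol, the estimate for this step, -14.3 kcal/mol, meets the computed value to the tenth; on this step the class's rule is the closer of the two.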